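A: The step as drawn is `S(=O)(=O)(c1ccc(N(C(NCc2c(cc(cc2)N2C(C)(N=C(N=C2N)N)C)Cl)=O)C[CH:8]=[CH2:9])[c:5]c1C)F>>CC1(N(C(=NC(N)=N1)N)c1cc(c(CNC(N2c3ccc(c([c:5]3[C@H:8](C2)[CH2:9])C)S(=O)(F)=O)=O)cc1)Cl)C`. C5 is the ring carbon with the open valence. One of its ring neighbours bears a methyl group and the other bears the nitrogen. That nitrogen carries the urea group and the allyl arm, whose double bond joins C8 and C9. A sulfonyl fluoride group sits on the ring carbon next to the methyl-bearing one.

B: Which bonds change?

A: C8-C5 forms, and C9-C8 drops to a single bond. Read left to right, the step is a five-membered ring closure by an aryl radical on an allyl group.

B: What would one expect from the structures alone?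

A: The forecaster reasoned that a very reactive aryl radical would gain much energy by trading a pi bond for a sigma bond, so the transition state should be early. It judged that the short tether would make ring closure and orbital alignment govern the barrier. The alkene should have to swing toward the radical orbital. The methyl group should add a penalty, and the sulfonyl fluoride group should help slightly. It expected the early but tethered transition state to keep the forming bond stretched.

B: What does the saddle point look like?

A: The computed structure has C8-C5 of length 2.31 Å at the saddle and C9-C8 at 1.34 Å at the saddle point. Against that stands C9-C8 at 1.33 Å in the path's first minimum. For the forming bond, the blind forecast of 2.30 Å for C8-C5 at the saddle point lay 0.01 Å too short.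

B: And in the product?

A: There the computation finds a C8-C5 distance of 1.53 Å at the path's end, with C9-C8 measuring 1.48 Å at the path's product end.

B: How high is the barrier?

A: Numbers mean gas-phase electronic energy, measured from the minimum on the reactant side. Both geometries and energies were computed with a neural network potential, OrbMol v2. This step has a barrier that comes to 4.1 kcal/mol. The blind guess of 6.0 kcal/mol for the barrier ended up 1.9 kcal/mol too high. A single initial conformer underlies the barrier.

B: And the energy of the whole step?

A: The calculation puts it at a reaction energy of -32.0 kcal/mol from start to end of the path. The potential approximates ωB97M-V in def2-TZVPD.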